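Let us put the step on the board: `O=C1c2ccc(-c3cccs3)nc2CCC1(CO)C[OH:8].Cn1cc[n+:1]([C:6](C)=O)c1.CC(C)C(=O)[O-:7]>>C[C:6](=O)[O:8]C[C@@]1(CO)CCc2nc(-c3cccs3)ccc2C1=O.CC(C)C(=O)[OH:7].Cn1cc[n:1]c1`. We begin with O8 in the substrate. It carries H8 and sits on a methylene group. That methylene hangs on a ring carbon that also bears a second hydroxymethyl group and stands next to the ring ketone. Now C6 in the acetyl methylimidazolium: it carries a methyl group and a carbonyl oxygen, and it is bonded to N1, a ring nitrogen. This ring ion has a formal positive charge, drawn on N1. O7 belongs to the isobutyrate, and it bears a formal negative charge. On the right of the arrow, the acetyl group sits on O8, the former H8 sits on O7, and the methylimidazole is neutral.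

The change drawn is an acyl transfer from an acyl imidazolium ion to an alcohol, with a carboxylate taking the proton.

On the board we mark two bonds that form, O8-C6 and H8-O7, and two that break, C6-N1 and O8-H8. Several bonds change in this one step, so we have plenty to ask. How close does O8 come to C6 at the saddle point? Does H8 sit nearer O8 or O7 there? How much has C6-N1 stretched?

For comparison, we note a C6-N1 separation of 1.45 Å at the path's start and an O8-H8 distance of 1.00 Å at the start of the path. The computed saddle point has lengths of 1.93 Å for O8-C6 and 1.23 Å for H8-O7 and 1.51 Å for C6-N1 and 1.18 Å for O8-H8. On the product side, the calculation shows an O8-C6 separation of 1.36 Å at the product end of the path and an H8-O7 distance of 0.98 Å at the end of the path.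

Distances are one measure, and we want a second. The bond orders are of Wiberg's kind, from GFN2-xTB. What do the two bonds on C6 look like in these terms? Around that atom we find a bond order of 0.34 for O8-C6 at the saddle and a bond order of 0.83 for C6-N1. And the two bonds on H8? Here we find a bond order of 0.40 for H8-O7 and a bond order of 0.44 for O8-H8.

Now we turn to the energies. Gas-phase electronic energy is meant, measured from the starting minimum; in that minimum the molecules lie together as a single complex. Both geometries and energies come from the neural network potential OrbMol v2. The potential was trained to match ωB97M-V with def2-TZVPD. Electronic energies were corrected by a small network taught on similar steps at the potential's target DFT level. How high is the climb to this saddle point? The computed answer is a barrier of 7.2 kcal/mol. And where does the step end? For that we have a -20.4 kcal/mol reaction energy from the first minimum to the last, with the products together as one complex. Only one starting arrangement and conformer of the partners was followed. Zero-point energy is not part of the electronic energies, while a hydrogen moves in this step. The path ends with the imidazole off the carbon, and a shallow adduct in between cannot be ruled out at the reference level.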